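`CC[S+:9]([CH2:5][CH3:6])[CH-:1]C#N>>[CH2:6]=[CH2:5].CC[S:9][CH2:1]C#N`

`CC[S+:9]([CH2:5][CH3:6])[CH-:1]c1ccc([N+](=O)[O-])cc1>>[CH2:6]=[CH2:5].CC[S:9][CH2:1]c1ccc([N+](=O)[O-])cc1`

Read from left to right, both reactions drawn here are of one class: each is an alpha',beta elimination of a free sulfonium ylide over five centres, the ylide carbon taking the beta hydrogen, giving an alkene and a sulfide.

The single change between the two structures is the group on C1: a cyano group in the cyano member, a 4-nitrophenyl group in the 4-nitrophenyl member. Each reactant is a sulfonium ylide. S9 carries the formal positive charge and three carbon substituents: two ethyl groups and the ylide carbon C1, which carries the formal negative charge and one hydrogen. One ethyl group takes part in the reaction; it is attached to S9 through C5, and its terminal carbon C6 bears H6. The other ethyl group stays on S9 unchanged. The same five atoms react in both members: C1, S9, C5, C6 and H6. The H6-C6 bond breaks, the H6-C1 bond forms, and the C5-S9 bond breaks, while C6-C5 rises to a double bond. The ylide carbon stays bonded to S9, and both formal charges disappear. The varied group sits directly on C1, an atom that gains a bond. The cyano group is attached through its carbon, the 4-nitrophenyl group through a ring carbon, with the nitro group on the opposite side of the ring. The products are ethene, formed from C5 and C6, and a neutral sulfide in which S9 bears the remaining ethyl group and C1, now a carbon with two hydrogens and the varied group.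

The numbers compared are barriers at B3LYP-D3(BJ)/def2-SVP in the gas phase; both kinds of energy are computed on one set of geometries, optimised at B3LYP-D3(BJ)/def2-SVP, with the harmonic frequencies from there; at 1.0 kcal/mol or less a gap counts as too close to call; the two barriers have the same kind of zero: the reactant at its lowest located minimum; for the free energies every molecule counts as an ideal gas at 1 atm and 298.15 K.

The cyano member's barrier stands at 19.4 kcal/mol and the 4-nitrophenyl member's at 16.6 kcal/mol in electronic energy; the 4-nitrophenyl member's is the lower by 2.8 kcal/mol.

The cyano member comes to a barrier of 17.5 kcal/mol in free energy, the 4-nitrophenyl member to one of 14.4 kcal/mol; the gap is 3.1 kcal/mol, and the lower barrier is the 4-nitrophenyl member's.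

With the change of the kind of energy the cyano member's barrier moves by -1.9 kcal/mol and the 4-nitrophenyl member's by -2.2 kcal/mol: the gap (the 4-nitrophenyl member's barrier less the cyano member's) goes from -2.8 kcal/mol to -3.1 kcal/mol and so moves by 0.3 kcal/mol.

With 40 pairs of 33 reactions of this class counted, the median size of a barrier's move is 2.1 kcal/mol, that of a gap's move 0.4 kcal/mol; 0.8 kcal/mol or less is the move of eight gaps in ten; the order that is called in electronic energy, in 24 pairs, stands in free energy in 21, is turned round in none and is too close to call in 3; this pair is among those counted.

Turning to a further pair of the class, the gap in electronic energy stands for the gap in free energy, give or take 0.8 kcal/mol in eight cases of ten; a single barrier is another matter: its median move, 2.1 kcal/mol, is at least twice the gap's, 0.4 kcal/mol; what is counted is what the change of the kind of energy does to a pair's gap, not the error of the harmonic treatment.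

This pair's gap moves by 0.3 kcal/mol, within the allowance of 0.8 kcal/mol; and the order stands: the lower barrier is the 4-nitrophenyl member's in electronic energy and in free energy.

How often such an estimate holds was counted on some computed cases of the class; for further cases it may hold less often.

On the same geometries the more reliable ωB97M-V/def2-TZVP gives electronic barriers of 29.6 kcal/mol for the cyano member and 26.0 kcal/mol for the 4-nitrophenyl member.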